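Which groups sit on the reacting atoms in `C[N+:9]([B-:8](Cl)(Cl)[CH2:6][CH:3]=[CH2:7])=[CH2:4]>>C[N:9]([B:8](Cl)Cl)[CH2:4][CH2:7][CH:3]=[CH2:6]`? The step drawn here, read from left to right, is a transfer of the allyl group from boron to the imine carbon within the adduct of an allylborane with an imine, over a ring of six, giving an aminoborane.

In the reactant, N9 carries a methyl group and the formal positive charge, and it is double-bonded to the methylene carbon C4. B8 carries the formal negative charge, two chlorines and the allyl group, attached through its methylene carbon C6. C3 bears one hydrogen, and C7 is the terminal methylene carbon, double-bonded to C3.

Which bonds change? C7-C4 forms and C6-B8 breaks. C7-C3 drops to a single bond, C3-C6 rises to a double bond, and N9-C4 drops to a single bond.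

What does the product hold? It has no formal charges. Its chain runs from N9 through C4 and C7 to the terminal methylene carbon C6, and the neighbours of B8 are two chlorines and N9.

One level serves throughout, B3LYP-D3(BJ)/def2-SVP, and the energies are electronic; no structure was relaxed in a solvent model: each such model acts on the gas-phase geometries as they are; the zero of every barrier is the reactant at its lowest located minimum.

This step has a barrier of 13.1 kcal/mol in the gas phase and one of 14.6 kcal/mol in a conductor-like polarizable continuum model of toluene: the change of medium shifts the barrier by +1.5 kcal/mol.

Taking the 81 counted steps of the class together, this change of medium moves the barrier by +1.2 kcal/mol in the median; +0.5 kcal/mol to +1.8 kcal/mol covers eight of ten steps; this step is one of the counted; it lies within that span.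

Turning to a further step of this class, the class's rule gives that step's barrier in the conductor-like model of toluene as the one in the gas phase plus 1.2 kcal/mol; the margin that goes with the estimate is 0.7 kcal/mol (so far does the span reach from its median); no error of a continuum model is in that margin, only the spread of the shift; with 0.7 kcal/mol of margin on 1.2 kcal/mol, eight cases of ten share the sign of the shift, while its size runs from +0.5 kcal/mol to +1.8 kcal/mol.

With this step's own numbers the rule reads 13.1 kcal/mol plus 1.2 kcal/mol, or 14.3 kcal/mol, beside 14.6 kcal/mol computed in the conductor-like model of toluene; the gap, 0.3 kcal/mol, lies inside the margin; with nothing added the gap would be 1.5 kcal/mol. This step's numbers are for its boat transition state.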